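Notes to self, reading the groups on and next to the reacting atoms straight off the drawing: `C[C:10](=[CH:9][CH-:4][N+:2](c1cc(F)cc(F)c1)=[CH2:8])[CH3:3]>>C[C:10](/[CH:9]=[CH:4]\[N:2](c1cc(F)cc(F)c1)[CH3:8])=[CH2:3]`. As drawn, from left to right, this step is a [1,6] shift of hydrogen from a methyl group, cis to the dipole on the far carbon of the vinyl group, to the methylene end of a vinyl azomethine ylide, giving an N-methyl-1-aminodiene. Left side: C3 is a methyl carbon carrying H3, and it sits on C10. C10 also bears a second methyl group and has a double bond to C9. C9 carries one hydrogen and is joined to C4, a carbon with one hydrogen and the formal negative charge. Next to C4 stands N2 with the formal positive charge. N2 has a double bond to C8, a methylene carbon, and its third substituent is an aryl ring with a fluorine at each meta position. The reactant is neutral overall, with its two formal charges on adjacent atoms. Right side: there are no formal charges. N2 is a neutral nitrogen with three single bonds, to C4, to the aryl ring and to C8, which is a methyl carbon in this structure. C3 is a terminal methylene carbon. The carbons C3, C10, C9 and C4 make up the diene, and C4 is the end bonded to N2. The drawing places C10 and N2 cis across C9-C4. Bond by bond: H3 passes from C3 to C8, so H3-C8 forms and H3-C3 breaks. C3-C10 rises to a double bond. C10-C9 drops to a single bond. C9-C4 rises to a double bond. N2-C8 drops to a single bond. The energies are electronic, in the gas phase; by reaction energy is meant the difference between the reactant and the product, each at its lowest located minimum; both levels are run on one set of geometries, from B3LYP-D3(BJ)/def2-SVP. For this step the calculation gives a reaction energy of -31.2 kcal/mol at M06-2X/def2-TZVP and of -32.5 kcal/mol at ωB97M-V/def2-TZVP, a shift of -1.3 kcal/mol. For this class (127 counted steps), the median shift is -1.7 kcal/mol and eight of ten fall between -2.6 kcal/mol and -1.0 kcal/mol; this step, one of those counted, lies inside that span. On a further step of the class, the estimate of the reaction energy at ωB97M-V/def2-TZVP is the value at M06-2X/def2-TZVP less 1.7 kcal/mol, with a margin of 0.9 kcal/mol, as far as that span reaches from the median; such a margin covers the move from one level to the other and says nothing of the error left at the second; in this class the margin exceeds half of the median shift (0.9 kcal/mol against 1.7 kcal/mol): eight of ten counted steps shift the same way, by anything from -2.6 kcal/mol to -1.0 kcal/mol, so the rule gives the direction rather than the size. For this step the rule yields -31.2 kcal/mol less 1.7 kcal/mol, that is -32.9 kcal/mol; the calculation at ωB97M-V/def2-TZVP has -32.5 kcal/mol, a gap of 0.4 kcal/mol, inside the margin; without the median shift the two values lie 1.3 kcal/mol apart.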